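`c1coc(C2CC[C:5](=[O+:4][O-:9])CC2)c1`

The bonds to be made and changed lie among C5, O4 and O9 in `c1coc(C2CC[C:5](=[O+:4][O-:9])CC2)c1>>c1coc(C2CC[C:5]3(CC2)[O:9][O:4]3)c1`. As drawn, from left to right, this step is a closure of a carbonyl oxide to a dioxirane. On the left stands `[O-:9][O+:4]=[C:5]1CCC(c2ccco2)CC1`, a single neutral molecule built on a six-membered carbocycle. C5 is a member of that carbocycle and holds no hydrogen, and its double bond to O4 lies outside the ring. The chain of heavy atoms that begins at C5 ends at O9, a terminal oxygen with a formal negative charge, while O4 in the middle of the chain has a formal positive charge. The ring carbon directly across from C5 carries a furan ring, attached through the carbon next to the furan oxygen. On the right stands `c1coc(C2CC[C:5]3(CC2)[O:9][O:4]3)c1`, an isomer of the left-hand molecule, in which C5 is the spiro atom shared by the carbocycle and a three-membered ring made up of C5, O4 and O9. One bond is new on the product side: C5-O9 forms and closes the three-membered ring. C5-O4 drops to a single bond. No bond present on the left is gone entirely from the right. C5 has three bonded neighbours in the reactant and four in the product. Both oxygen atoms of the product carry zero formal charge.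

Everything here is at B3LYP-D3(BJ)/def2-SVP in the gas phase, the geometries and harmonic frequencies too; a reaction energy here is the product side's energy less the reactant side's, taken between the reactant and the product, each at its lowest located minimum; in this class one molecule becomes another. For this step the calculation gives a reaction energy of -21.1 kcal/mol in electronic energy and of -20.3 kcal/mol with zero-point energy: its correction is +0.8 kcal/mol. Zero-point energy is what vibrations hold even at absolute zero, and the correction is its change from the reactant side to the product side; as many molecules leave as entered, and what changes is how stiff the vibrations are. Across all classes, over 17,607 computed steps in which one molecule becomes another (none larger than 26 non-hydrogen atoms), the corrections have 0.0 kcal/mol as their median, and four in five of them lie from -0.9 kcal/mol to +1.9 kcal/mol; so the rule by the count of molecules reads, for a step of no known class: its electronic reaction energy unchanged, with 1.9 kcal/mol as the margin. Counting this class alone, 32 steps give a median correction of +0.6 kcal/mol, four in five between +0.3 kcal/mol and +0.8 kcal/mol; this step's own correction lies at the upper end of that range. The reaction energy with zero-point energy of a further step of this class is estimated as its electronic reaction energy plus 0.6 kcal/mol, the margin being 0.3 kcal/mol (how far that range reaches from its median: at least four in five of the counted steps stay within that margin); neither margin says how accurate a reaction energy is at this level: each measures the spread of the correction. This step by the count of molecules: -21.1 kcal/mol unchanged, against -20.3 kcal/mol from the calculation, a gap of 0.8 kcal/mol, inside the count's margin of 1.9 kcal/mol. By the class's rule the estimate is -21.1 kcal/mol plus 0.6 kcal/mol, or -20.5 kcal/mol: a gap of 0.2 kcal/mol to the computed -20.3 kcal/mol, inside that rule's margin of 0.3 kcal/mol; the nearer estimate is the class's.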